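Two bonds have to be made in `C1CC[CH:7]=[C:3]([CH:6]=[CH2:8])C1.CC(=O)[C:2]#[CH:9]>>CC(=O)[C:2]1=[CH:9][C@H:7]2CCCC[C:3]2=[CH:6][CH2:8]1`: C8-C2 and C7-C9. Nothing is drawn as broken outright, yet other bonds change their order in the same step. C6-C3 rises to a double bond, C8-C6 drops to a single bond, C3-C7 drops to a single bond, and C2-C9 goes from a triple to a double bond.

The acetyl group stays on C2. The six carbons C2, C9, C7, C3, C6 and C8 end up in one new ring, and the old ring of six atoms shares C3 and C7 with it.

The step drawn here, read from left to right, is a Diels-Alder reaction with an alkyne as the dienophile. Turning an acyl group about its bond to the alkyne carbon can give more than one saddle point, and only one of them is given here, so its barrier is not shown to be the lowest; in a check of twelve reactions of ester and ketone alkynes (b3lyp-d3bj with def2-svp, three starts each, one group turned) two or three were found, the next about as high as the lowest on ten.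

How high is the barrier of this step? Which kind of energy does such a number belong to, and from which starting point is it counted? Does one saddle point carry one number, or several?

Unless the sentence names something else, read every energy as electronic energy at ωB97M-V/def2-TZVP on geometries from B3LYP-D3(BJ)/def2-SVP in the gas phase and every barrier as measured from the separated molecules. The saddle point carries a barrier of 17.1 kcal/mol in electronic energy above the separated molecules at ωB97M-V/def2-TZVP//B3LYP-D3(BJ)/def2-SVP in the gas phase.

What becomes of that number once the vibrations enter? With zero-point energy included, the same saddle point carries a barrier of 18.2 kcal/mol in electronic energy with zero-point energy above the separated molecules at ωB97M-V/def2-TZVP//B3LYP-D3(BJ)/def2-SVP in the gas phase. Enthalpy is the next kind, and here the step has a barrier of 17.7 kcal/mol in enthalpy above the separated molecules at ωB97M-V/def2-TZVP//B3LYP-D3(BJ)/def2-SVP in the gas phase. Free energy comes next, with a barrier of 30.9 kcal/mol in free energy (harmonic, 1 atm) above the separated molecules at ωB97M-V/def2-TZVP//B3LYP-D3(BJ)/def2-SVP in the gas phase.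

The soft vibrations can be treated in another way. The treatment of low modes after Grimme gives each vibration an entropy between that of a harmonic oscillator and that of a free rotor, the softer the vibration, the closer to the rotor, and it leaves zero-point energy and enthalpy harmonic. With that treatment the step has a barrier of 31.7 kcal/mol in free energy (low modes after Grimme, 1 atm) above the separated molecules at ωB97M-V/def2-TZVP//B3LYP-D3(BJ)/def2-SVP in the gas phase.

The standard state remains. The harmonic treatment then comes to a barrier of 29.0 kcal/mol in free energy (harmonic, 1 M) above the separated molecules at ωB97M-V/def2-TZVP//B3LYP-D3(BJ)/def2-SVP in the gas phase. The treatment after Grimme comes to a barrier of 29.8 kcal/mol in free energy (low modes after Grimme, 1 M) above the separated molecules at ωB97M-V/def2-TZVP//B3LYP-D3(BJ)/def2-SVP in the gas phase.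

So far each count has begun at the separated molecules. The two partners also form a complex, and the path can be counted from there. What does the saddle point stand at on that zero? Taken from the complex, the step has a barrier of 18.9 kcal/mol in electronic energy above the complex of the two partners at ωB97M-V/def2-TZVP//B3LYP-D3(BJ)/def2-SVP in the gas phase. The free energy on the same zero comes to a barrier of 21.1 kcal/mol in free energy (low modes after Grimme, 1 M) above the complex of the two partners at ωB97M-V/def2-TZVP//B3LYP-D3(BJ)/def2-SVP in the gas phase.

Where does the step lead? The step shows a reaction energy that comes to -59.8 kcal/mol in electronic energy between the minima at the two ends of the path at ωB97M-V/def2-TZVP//B3LYP-D3(BJ)/def2-SVP in the gas phase. The calculation gives a reaction energy that comes to -61.4 kcal/mol in electronic energy between the minima at the two ends of the path at B3LYP-D3(BJ)/def2-SVP in the gas phase.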